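Start with what is drawn. The common starting material is `[H]/N=[CH:3]/[C:7](=C)/[N:8]=[N:1]/N`. C3 is the carbon of an imine group and carries one hydrogen. It is bonded to C7, a carbon that also holds a terminal methylene group through a double bond. C7 carries N8, N8 is doubly bonded to N1, and N1 bears an amino group. The chain therefore offers two nitrogen atoms to which the imine carbon can move.

On both paths C7-C3 breaks. On path 2 the new bond is C3-N1, and the reacting atoms C3, C7, N8 and N1 form a ring of four atoms at the transition state. The drawn product, `[H]/N=[CH:3]/[N:1](N)[N:8]=[C:7]=C`, has N1 with three single bonds, to C3, to the amino group and to N8. In that product C7-N8 rises to a double bond and N8-N1 drops to a single bond, which leaves C7 doubly bonded on both sides. There are no formal charges in it. On path 1 the bond C3-N8 forms, to the nitrogen that sits directly on C7. Its drawn product, `[H]/N=[CH:3]/[N:8]([N:1]=[NH2+])[C-:7]=C`, carries a formal negative charge on C7 and a formal positive charge on the terminal nitrogen of the chain.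

From the structures alone, the forecaster reasoned that the shift to the neighbouring nitrogen would leave a bare carbanion on the vinyl carbon. It reasoned that the positive charge would be pushed out along the nitrogen chain. Such a separation of charge was expected to be very costly with no medium around the molecule, and the forecaster thought that part of this cost should already be felt on the way up. The tight geometry of a shift between two adjacent atoms was expected to add to the difficulty. For the shift to N1 the forecaster pictured a cyclic movement of electrons that would create no charges and would end in a reasonable closed-shell molecule. The forecaster expected that path 2 would have the lower barrier by a large margin.

A word on conventions: barriers are counted from the minimum at the reactant end of the path; unless something else is named they are given in electronic energy, in the gas phase, at ωB97M-V/def2-TZVP//B3LYP-D3(BJ)/def2-SVP. On the ranking of the two, the blind forecast that path 2 would have the lower barrier holds: the barrier in electronic energy above the minimum at the reactant end of the path at ωB97M-V/def2-TZVP//B3LYP-D3(BJ)/def2-SVP in the gas phase on path 2, 70.1 kcal/mol, is lower than that on path 1, 87.8 kcal/mol. The calculation states that the barrier in electronic energy above the minimum at the reactant end of the path at ωB97M-V/def2-TZVP//B3LYP-D3(BJ)/def2-SVP in the gas phase of path 2 lies 17.7 kcal/mol below that of path 1, and path 2 is favoured over path 1, of the paths computed. As to the size of the separation, the blind forecast of 20.0 kcal/mol for the gap by which path 2 would lie below the other, both barriers taken in electronic energy above the minimum at the reactant end of the path at ωB97M-V/def2-TZVP//B3LYP-D3(BJ)/def2-SVP in the gas phase, came out 2.3 kcal/mol too large.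

The products come next. In the calculation, the reaction energy in electronic energy between the minima at the two ends of the path at ωB97M-V/def2-TZVP//B3LYP-D3(BJ)/def2-SVP in the gas phase on path 2, 17.7 kcal/mol, is lower than that on path 1, 60.0 kcal/mol.

What do the two saddle points look like? Here by bond order is meant the Wiberg bond order in the IAO basis, by charge the IAO charge, at B3LYP-D3(BJ)/def2-SVP. On path 2, C3-N1 stands at 72% of its change in bond order at the transition state of path 2, and C7-C3 stands at 48% of its change in bond order. Put in sequence, C3-N1 is further along than C7-C3 at the transition state of path 2, and the transition state of path 2 is late. Turning to path 1, C3-N8 stands at 68% of its change in bond order at the transition state of path 1, and C7-C3 stands at 50% of its change in bond order. For this saddle point, the transition state of path 1 is central. The breaking bond is common to both routes, and the share of its change in bond order that C7-C3 has made at the transition state of path 1, 50%, and that at the transition state of path 2, 48%, are about the same.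

The charges on the reacting atoms can be set side by side. Path 1 shows C7 with a charge of -0.01 e at the transition state of path 1, C3 with a charge of 0.09 e and N8 with a charge of 0.01 e. Path 2 shows C7 with a charge of 0.01 e at the transition state of path 2, C3 with a charge of 0.06 e and N1 with a charge of 0.18 e.

The barriers are also available from the method used for the geometries. Path 2 has a barrier of 67.7 kcal/mol in electronic energy above the minimum at the reactant end of the path at B3LYP-D3(BJ)/def2-SVP in the gas phase on path 2. Path 1 has a barrier of 81.7 kcal/mol in electronic energy above the minimum at the reactant end of the path at B3LYP-D3(BJ)/def2-SVP in the gas phase on path 1.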